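On the left of `C/[CH:1]=[CH:4]/[CH2:7][O:9][c:6]1cc[c:2](C(=O)C(F)(F)F)[cH:3][cH:10]1>>C[C@@H:1]([CH:4]=[CH2:7])[C@H:10]1[C:6](=[O:9])C=C[C:2](C(=O)C(F)(F)F)=[CH:3]1`, a methyl group sits on C1, one end of the C1-C4 double bond. C7 is a methylene carbon joined to C4 and to O9, and O9 is bonded to the ring carbon C6. C10, a ring neighbour of C6, carries a hydrogen, and the trifluoroacetyl group stands on C2, across the ring from C6. As drawn, C10-C1 forms and O9-C7 breaks. C6-O9 and C7-C4 each rise to a double bond, and C4-C1 drops to a single bond. The step drawn here, read from left to right, is a Claisen-type [3,3]-sigmatropic rearrangement of an allyl vinyl or allyl aryl ether, sulfide or amine. At the saddle point six of the labelled atoms form a ring, and its shape is a boat: they lie roughly as in the boat form of cyclohexane.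

The forecaster reasoned that the benzene ring would partly give up its stabilisation at the transition state, and that this would cost energy. A boat arrangement was expected to add further cost at the methyl group on C1. The forecaster argued that the trifluoroacetyl group would drain density from the ring, and that C10 would then be a less willing partner. For the product, the forecaster thought that losing the benzene ring would be costly. That cost was expected to be roughly repaid by the new carbonyl double bond and the new carbon-carbon sigma bond. Trading the internal alkene for a terminal vinyl group should cost some energy, and the trifluoroacetyl group should gain a small stabilisation from conjugation with a ring double bond. The product should then end below the starting ether.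

Unless something else is named, an energy here is an electronic energy at ωB97M-V/def2-TZVP on geometries from B3LYP-D3(BJ)/def2-SVP in the gas phase and a barrier is counted from the reactant at its lowest located minimum. The saddle point stands at a barrier of 42.5 kcal/mol at ωB97M-V/def2-TZVP//B3LYP-D3(BJ)/def2-SVP in the gas phase, in electronic energy, above the reactant at its lowest located minimum. The blind forecast of 38.0 kcal/mol for the barrier in electronic energy above the reactant at its lowest located minimum at ωB97M-V/def2-TZVP//B3LYP-D3(BJ)/def2-SVP in the gas phase came out 4.5 kcal/mol too low.

The same structures can be carried through other levels of theory. The barrier in electronic energy above the reactant at its lowest located minimum in the gas phase, always with the saddle point and the minima on both sides as optimised at B3LYP-D3(BJ)/def2-SVP, comes to 35.2 kcal/mol at B3LYP-D3(BJ)/def2-SVP, 39.7 kcal/mol at B3LYP/6-31G(d), 33.7 kcal/mol at B3LYP-D3(BJ)/def2-TZVP, 38.6 kcal/mol at PBE0-D3(BJ)/def2-TZVP and 42.5 kcal/mol at ωB97M-V/def2-TZVP. Three shifts can be read against the level of the geometries. With B3LYP-D3(BJ)/def2-SVP as the reference, B3LYP/6-31G(d)//B3LYP-D3(BJ)/def2-SVP gives a barrier, counted from the reactant at its lowest located minimum, that is 4.5 kcal/mol higher, in electronic energy in the gas phase. Next, with B3LYP-D3(BJ)/def2-SVP as the reference, B3LYP-D3(BJ)/def2-TZVP//B3LYP-D3(BJ)/def2-SVP gives a barrier, counted from the reactant at its lowest located minimum, that is 1.5 kcal/mol lower, in electronic energy in the gas phase. Then, with B3LYP-D3(BJ)/def2-SVP as the reference, PBE0-D3(BJ)/def2-TZVP//B3LYP-D3(BJ)/def2-SVP gives a barrier, counted from the reactant at its lowest located minimum, that is 3.4 kcal/mol higher, in electronic energy in the gas phase.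

Continuum solvent models come last, in two pairs. At B3LYP-D3(BJ)/def2-SVP, in electronic energy, a conductor-like polarizable continuum model of acetonitrile in place of the gas phase lowers the barrier, counted from the reactant at its lowest located minimum, by 3.2 kcal/mol, and at B3LYP-D3(BJ)/def2-SVP, in electronic energy, the SMD (solvation model based on density) continuum model of acetonitrile in place of the gas phase lowers the barrier, counted from the reactant at its lowest located minimum, by 2.2 kcal/mol. The second pair concerns another solvent. At B3LYP-D3(BJ)/def2-SVP, in electronic energy, a conductor-like polarizable continuum model of toluene in place of the gas phase lowers the barrier, counted from the reactant at its lowest located minimum, by 1.7 kcal/mol, and at B3LYP-D3(BJ)/def2-SVP, in electronic energy, the SMD (solvation model based on density) continuum model of toluene in place of the gas phase moves the barrier, counted from the reactant at its lowest located minimum, by 0.6 kcal/mol: the two values count as about the same.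

What remains is the energy of the product. The path ends at a 16.5 kcal/mol reaction energy at B3LYP-D3(BJ)/def2-SVP in the gas phase, in electronic energy, between the minima at the two ends of the path. It also has a 14.1 kcal/mol reaction energy at ωB97M-V/def2-TZVP//B3LYP-D3(BJ)/def2-SVP in the gas phase, in electronic energy, between the minima at the two ends of the path. The calculation adds a 13.0 kcal/mol reaction energy at ωB97M-V/def2-TZVP//B3LYP-D3(BJ)/def2-SVP in the gas phase, in electronic energy, between the reactant and the product, each at its lowest located minimum. The blind forecast of -3.0 kcal/mol for the reaction energy in electronic energy between the reactant and the product, each at its lowest located minimum at ωB97M-V/def2-TZVP//B3LYP-D3(BJ)/def2-SVP in the gas phase came out 16.0 kcal/mol too low.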